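`FC(F)(F)c1ccc([C:3]#[CH:1])cc1.C[S:7][OH:6]`

Notes to self. Groups first. C3 carries the aryl ring, a benzene ring with the trifluoromethyl group para to the alkyne, and C1 is the terminal carbon with one hydrogen of its own. On the other molecule S7 carries a methyl group and O6, and O6 carries H6. The whole reaction, labels on: `FC(F)(F)c1ccc([C:3]#[CH:1])cc1.C[S:7][OH:6]>>C[S@@:7]([C:3](c1ccc(C(F)(F)F)cc1)=[CH2:1])=[O:6]`.

As drawn, from left to right, this step is a syn addition of a sulfenic acid to an alkyne over five centres, giving the vinyl sulfoxide.

Reading the two sides against each other: C1-H6 forms, C3-S7 forms, O6-H6 breaks. C1-C3 is drawn triple on the left and double on the right, and O6-S7 single on the left and double on the right. So H6 moves from O6 to C1, the terminal carbon, and S7 ends on C3, next to the ring. In the drawn product C1 is a methylene end with two hydrogens, the former H6 among them, and S7 carries the methyl group, O6 and C3. O6 keeps its link to S7 and has no hydrogen left. The ring and the trifluoromethyl group stay as they are. Open from the drawing alone: the height of the climb, the place of the transition state, and the timing of the three bond changes.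

Conventions for everything below. Unless something else is named, an energy here is an electronic energy at B3LYP-D3(BJ)/def2-SVP in the gas phase and a barrier is counted from the complex of the two partners. The bond orders are of Wiberg's kind, in the IAO basis.

Look at H6 and S7: once 25% of the stretch of the path in which the bonds change lies behind, the electronic energy at B3LYP-D3(BJ)/def2-SVP in the gas phase has come to 10.4 kcal/mol above the complex of the two partners; C1-H6 measures 1.78 Å (bond order 0.11), C3-S7 measures 2.63 Å (0.13), O6-H6 measures 1.00 Å (0.75).

Where does the transition state lie? The transition state lies at 51% of the stretch of the path in which the bonds change. At that saddle point the calculation gives a barrier of 15.3 kcal/mol at B3LYP-D3(BJ)/def2-SVP in the gas phase, in electronic energy, above the complex of the two partners. Right beside it stands a barrier of 19.1 kcal/mol at ωB97M-V/def2-TZVP//B3LYP-D3(BJ)/def2-SVP in the gas phase, in electronic energy, above the complex of the two partners.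

How far have the bonds come at the transition state? Judged by how far the bond changes have come at the transition state, 39% on average (under 40% early, over 60% late), the transition state is early; the per cent of the stretch says where it lies on the way, which is another measure.

Do O6-H6 and C1-H6 change together or one after the other? Along the path O6-H6 and C1-H6 change together. And at the transition state, which of the two has come further? At the transition state, O6-H6 and C1-H6 are about equally far along. Along the path the bonds change in one stage. Where on the path does C3-S7 make its change? C3-S7 has made half of its change by 55% of the stretch of the path in which the bonds change.

Back to H6, and to S7 on its way to C3: once 77% of the stretch of the path in which the bonds change lies behind, the electronic energy at B3LYP-D3(BJ)/def2-SVP in the gas phase has come to 0.5 kcal/mol below the complex of the two partners; C1-H6 measures 1.12 Å (bond order 0.83), C3-S7 measures 2.21 Å (0.63), O6-H6 measures 1.73 Å (0.10).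

The path goes on beyond the point at 77% of that stretch: the energy there is still 17.1 kcal/mol above the minimum at the product end of the path. The step carries a -17.6 kcal/mol reaction energy at B3LYP-D3(BJ)/def2-SVP in the gas phase, in electronic energy, between the minima at the two ends of the path.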